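What can be read off the drawings, before any calculation is asked? The dipole `C[N+:6](=[CH2:9])[CH2-:5]` has N6 in the middle, with a methyl group on it and a methylene end on each side, C5 and C9. The alkene `CC(=O)N[CH:3]=[CH2:1]` has an acetamido group on C3, joined through its nitrogen, and C1 is a plain methylene end. The only substituents on this stretch of atoms are thus the methyl group on N6 and the acetamido group on C3. C5 and C9 are alike in the drawing, so swapping them gives nothing new.

Which bonds have to change? The drawn reaction is `C[N+:6](=[CH2:9])[CH2-:5].CC(=O)N[CH:3]=[CH2:1]>>CC(=O)N[C@H:3]1[CH2:5][N:6](C)[CH2:9][CH2:1]1`. Two bonds form, C9-C1 and C5-C3, and a ring of five atoms closes that holds N6. C1-C3 drops to a single bond, and C9-N6 drops to a single bond as well. The formal charges on N6 and C5 are gone in the product.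

Where is the fork, if both routes make the same bonds? It lies in the name of the approach alone: path 1 goes endo and ends at `CC(=O)N[C@H:3]1[CH2:1][CH2:9][N:6](C)[CH2:5]1`, while path 2 goes exo and ends at `CC(=O)N[C@@H:3]1[CH2:1][CH2:9][N:6](C)[CH2:5]1`. The two products are mirror images, and the configuration drawn at C3 is arbitrary: each path gives both.

Can the drawings alone say which route has the lower barrier? A blind forecaster reasoned that the acetamido group on path 1 would come close to the methyl group on N6. It reasoned that path 2 would avoid that contact. The forecaster thought that an attraction from the amide carbonyl on path 1 would be weak. The forecaster expected that path 2 would have the lower barrier.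

The level here is ωB97M-V/def2-TZVP//B3LYP-D3(BJ)/def2-SVP in the gas phase and the kind of energy electronic energy, save where another is named; a barrier is measured from the separated molecules. On the two barriers, the blind forecast that path 2 would have the lower barrier does not hold: the barrier in electronic energy above the separated molecules at ωB97M-V/def2-TZVP//B3LYP-D3(BJ)/def2-SVP in the gas phase on path 2, 1.4 kcal/mol, and that on path 1, 1.9 kcal/mol, are about the same.

Two barriers leave open what the saddle points look like, and that has to be known next. What are the distances on path 2? The saddle point shows lengths of 2.35 Å for C9-C1 and 2.57 Å for C5-C3 at the transition state of path 2. Are two distances enough to say how much bonding exists? A distance by itself leaves that open, and bond orders are needed. The bond orders are of Wiberg's kind, in the IAO basis, at B3LYP-D3(BJ)/def2-SVP. On average the two forming bonds stand at 27% of their change in bond order at the transition state of path 2.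

Next comes path 1, with the same two questions. Its saddle point has lengths of 2.40 Å for C9-C1 and 2.48 Å for C5-C3 at the transition state of path 1, and at the transition state of path 1, C9-C1 and C5-C3 are about equally far along. On average the two forming bonds stand at 28% of their change in bond order at the transition state of path 1.

How far apart are the two barriers, then? The barrier in electronic energy above the separated molecules at ωB97M-V/def2-TZVP//B3LYP-D3(BJ)/def2-SVP in the gas phase of path 1 and that of path 2 lie 0.5 kcal/mol apart, which counts as about the same. Path 2 and path 1 lie too close to name a winner.

Where do the two saddle points differ at all? The place to look is each new bond in turn. For C9-C1, C9-C1 at the transition state of path 2, 2.35 Å, is shorter than that bond at the transition state of path 1, 2.40 Å. For C5-C3, C5-C3 at the transition state of path 1, 2.48 Å, is shorter than that bond at the transition state of path 2, 2.57 Å. How evenly do the two new bonds grow on each path? The measure for that is the synchronicity, and the synchronicity at the transition state of path 2, 0.90, is smaller than that at the transition state of path 1, 0.96. How much of the bonding change has each path made at its saddle point? The mean share of their change in bond order that the two forming bonds have made at the transition state of path 2, 27%, and that at the transition state of path 1, 28%, are about the same. The transition state is early in both paths.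

And what of the product side? The reaction energy in electronic energy between the separate, relaxed molecules of the two sides at ωB97M-V/def2-TZVP//B3LYP-D3(BJ)/def2-SVP in the gas phase on path 2, -72.4 kcal/mol, and that on path 1, -72.4 kcal/mol, are about the same. One question remains: what barriers does the functional used for the geometries give? The barrier in electronic energy above the separated molecules at B3LYP-D3(BJ)/def2-SVP in the gas phase on path 2, -2.0 kcal/mol, and that on path 1, -1.6 kcal/mol, are about the same.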